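`C/[N:4]=[N+:3](\C)[N-:6]C(=O)C(F)(F)F.C1CC1[CH:7]=[CH2:1]>>C[N:4]1[N:3](C)[N:6](C(=O)C(F)(F)F)[C@H:7](C2CC2)[CH2:1]1`

`C/[N:4]=[N+:3](\C)[N-:6]C(=O)C(F)(F)F.C[Se][CH:7]=[CH2:1]>>C[Se][C@H:7]1[N:6](C(=O)C(F)(F)F)[N:3](C)[N:4](C)[CH2:1]1`

Taken from left to right as drawn, each of the two reactions is a 1,3-dipolar cycloaddition of an azimine to an alkene.

Notes to self: common to both reactions is the azimine on the left-hand side, a chain of three nitrogens, N4, N3 and N6. N4 carries a methyl group and is double-bonded to N3. N3 carries a methyl group and the formal positive charge. N6 carries a trifluoroacetyl group and the formal negative charge. Beside the azimine on the left-hand side stands an alkene whose methylene end, C1, is double-bonded to C7. The right-hand side of each reaction is a single molecule with no formal charges, built on a five-membered ring of N4, N3, N6, C7 and C1. N4-C1 and N6-C7 are the new bonds on the right-hand side. N4-N3 drops to a single bond, and C1-C7 drops to a single bond; neither is lost outright. The one group that changes between the members stands on C7, an atom whose bonds change, and it stands there on both sides. On the left-hand side C7 is an alkene carbon; on the right-hand side it is a ring carbon bonded to N6 and C1. In the cyclopropyl member a carbon of the three-membered ring is bonded to C7. In the methylseleno member selenium is bonded to C7, and the methyl group is on selenium.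

The reaction energies compared come from the single level B3LYP-D3(BJ)/def2-SVP, for the gas phase; both reaction energies are defined alike: the difference between the separate, relaxed molecules of the two sides, with the left-hand side subtracted; lower means more negative or less positive, and a lower member is named only where the two differ by more than 1.0 kcal/mol; the four numbers rest on the structures optimised at B3LYP-D3(BJ)/def2-SVP, on which the harmonic frequencies are computed at the same level; in the zero-point-corrected energy each molecule's electronic energy is raised by the zero-point energy of its harmonic vibrations.

For the reaction energy in electronic energy the calculation returns -45.8 kcal/mol for the cyclopropyl member and -49.6 kcal/mol for the methylseleno member; the difference comes to 3.8 kcal/mol, and the lower value belongs to the methylseleno member.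

The reaction energies in the zero-point-corrected energy are -41.1 kcal/mol (the cyclopropyl member) and -45.0 kcal/mol (the methylseleno member): the methylseleno member is lower in reaction energy by 3.9 kcal/mol.

Run the methylseleno member's reaction forwards and the cyclopropyl member's backwards, on paper: the energy of that exchange is the methylseleno member's reaction energy less the cyclopropyl member's.

From electronic energy to the zero-point-corrected energy, +4.7 kcal/mol is the shift of the cyclopropyl member's reaction energy and +4.6 kcal/mol that of the methylseleno member's; that takes the difference from -3.8 kcal/mol to -3.9 kcal/mol: a change of 0.1 kcal/mol.

From 222 reactions of this class 300 pairs were formed and counted: signs aside, the median is 4.7 kcal/mol for a reaction energy's shift and 0.2 kcal/mol for a difference's change, and 0.4 kcal/mol bounds the change in eight pairs out of ten; a lower member can be named in electronic energy in 235 pairs: in the zero-point-corrected energy the same member is lower in 228, the other in none, and the call is too close in 7; this pair was itself counted for the class.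

For one more pair from the class, no correction is applied: the difference in electronic energy is taken over in the zero-point-corrected energy, and eight times out of ten that misses by 0.4 kcal/mol or less; in 228 of the 235 ranked pairs the lower member stays the same; single reaction energies are shifted at least twice as much, 4.7 kcal/mol against 0.2 kcal/mol in the median; whether the harmonic treatment is right in itself, these counts do not say.

For this pair the rule is off by 0.1 kcal/mol, a miss within the 0.4 kcal/mol that covers eight pairs in ten; and the methylseleno member keeps the lower reaction energy from electronic energy to the zero-point-corrected energy.

How often such an estimate holds was counted on some computed cases of the class; for further cases it may hold less often.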